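Look at the drawing: `c1c(ccc(-n2c3c(nc2S[C@@H](C)[C:2]([NH:4][c:1]2[n:5]c(C)c(cc2Br)Br)=[O:6])cccc3)c1)OC`. Start at the methoxy group and cross its phenyl ring to a nitrogen of the benzimidazole. Step along that ring system to the carbon bearing sulfur, then pass through the sulfur to the branched carbon with its methyl. You now reach carbonyl carbon C2, with O6 attached. C2 is bonded to N4, which holds H4 and C1 of a pyridine ring carrying N5, bromines and a methyl. What moves here? The step is a turn around the bond from carbon to nitrogen in an N-aryl amide. Before the turn C1 stands on the side of O6, and after the turn H4 does. A neural network potential named OrbMol v2 produced the energies and structures.

A forecaster studied this drawing and its motion alone. The forecaster took the start for the favoured form, the usual arrangement of a secondary amide, and thought H4 gained extra stabilisation by reaching the sulfur and perhaps the ring nitrogen of the fused imidazole. The bromine beside C1 and the lone pair on N5 seemed to spoil a flat contact with O6, so the forecaster pictured the pyridine tilting somewhat or turning N5 away from O6. Rotation about C2-N4 had to break the amide resonance, yet the aryl group already shared the nitrogen lone pair and the electron-poor dibromopyridine could partly compensate, which seemed to keep the saddle point fairly low, although losing the contact of H4 added cost. The end form, in the forecaster's view, pushed the ortho-substituted ring against the branched carbon with its methyl and sulfur, lost the contacts of H4 and forced a strong twist, which put it clearly uphill. At the transition state, the forecaster judged, C2-N4 lost its double-bond character and nitrogen pyramidalised, stretching the bond.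

What did the calculation find? Energies are gas-phase electronic energy, counted from the first minimum. It gives a 9.1 kcal/mol barrier. The path was followed from a single starting conformer. The guess for the barrier, 17.0 kcal/mol, ended up 7.9 kcal/mol too high. Just one of the two paths over the top was calculated. And the end form? Counted from the start, the final form is 1.1 kcal/mol lower. You then face a return barrier of 10.2 kcal/mol. For the end minus the start the guess stood at 5.0 kcal/mol, 6.1 kcal/mol too high.

What happens along the axis? C2-N4 runs from 1.38 Å before the turn to 1.44 Å in the transition state and to 1.39 Å after the turn. For the axis at the transition state the forecast was 1.43 Å, 0.01 Å too short. C2-O6 goes from 1.20 Å before the turn to 1.19 Å in the transition structure and to 1.21 Å after the turn. At the saddle point the angle sum at N4 comes to about 355°; it is 355° before the turn and 360° after the turn. The guess that nitrogen would pyramidalise did not hold, as N4 is about as flat at the saddle point as before the turn.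

Which atoms swing past the carbonyl? The dihedral angle O6-C2-N4-H4 is about 165° before the turn, 84° in the transition state and about 20° after the turn. The dihedral angle O6-C2-N4-C1 moves from about 10° through -69° at the saddle to about -165°. At the saddle point C1 and H4 straddle the carbonyl plane and lean toward O6. And the pyridine ring? The tilt about N4-C1, counted from flat, moves from about 50° through about 20° at the transition state to about 40°. A turn about N4-C1 comes with the motion. The potential approximates ωB97M-V/def2-TZVPD.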